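The drawn reaction joins two partners: `[CH:2]#[C:1]CN[C@H]1c2c(c(OCCc3c(Cl)ccc(c3)NC(c3ccc(cc3)F)=O)ccc2)CC1.C1C([N:8]=[N+:4]=[N-:3])CCCC1>>c1(F)ccc(C(Nc2cc(c(Cl)cc2)CCOc2cccc3[C@H](NC[c:1]4[cH:2][n:3][n:4][n:8]4C4CCCCC4)CCc32)=O)cc1`. In the substrate, C1 and C2 are the two carbons of the triple bond. C2 carries one hydrogen, and C1 carries a methylene arm that runs to a secondary amine on the fused ring system. The rest of the substrate, with its amide, its aryl ether and its two halogens, bears no reacting label. In the cyclohexyl azide, N8 bears the cyclohexyl ring, N4 is the central nitrogen and N3 is the terminal one. Two new bonds form, C2-N3 and C1-N8, and in the product the atoms C1, C2, N3, N4 and N8 make up a ring. In kind, the step is a cycloaddition of an azide to a terminal alkyne that gives the 1,5-triazole.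

The forecaster was shown the structures, the bonds that change, the method and what was asked, and no number. The forecaster judged that neither partner was strongly activated. It reasoned that the alkyne had only a mildly electron-withdrawing propargylic amine, and that the azide had a simple secondary alkyl group. Such a pair should have a barrier typical of unactivated azides and alkynes. The forecaster reasoned that the main cost would lie in bending both partners away from linearity. The forecaster thought the substrate's aromatic rings and its amide or amine gave the azide something to sit against, and it expected that contact to be hard to keep at the saddle point. A small penalty should also come from the cyclohexyl group standing next to the substituted alkyne carbon. The forecaster inferred a figure for the barrier from these costs.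

The forecaster expected C2-N3 to be the shorter new bond at the transition state. It reasoned that the terminal nitrogen was exposed and that the terminal carbon carried only hydrogen. C1-N8 should be the longer bond because it would join the two substituted centres. The forecaster also thought the substituted nitrogen was the less reactive end of the azide.

The origin of both geometries and energies is OrbMol v2, a neural network potential. The potential was fitted to ωB97M-V/def2-TZVPD. A small network taught on related steps at the potential's target DFT level corrected both geometries and energies. Gas-phase electronic energy is meant, counted from the two partners' complex. The calculation shows a barrier that comes to 23.6 kcal/mol; the blind forecast of 22.0 kcal/mol for the barrier turned out 1.6 kcal/mol too low. The reaction as drawn has a reaction energy of -70.1 kcal/mol between the minima at either end. A single arrangement and conformer of the partners was followed, and a lower one is not ruled out.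

Now the bonds themselves. GFN2-xTB provided both the charges and the Wiberg bond orders. Across the alkyne and the azide, the saddle point shows a C2-C1 bond order of 2.58 in the transition structure, an N8-N4 bond order of 1.48 and an N4-N3 bond order of 2.02.

The new bond between the terminal atoms carries a C2-N3 bond order of 0.30. The optimised structure shows C2-N3 at 2.06 Å at the saddle; the forecast of 2.02 Å for C2-N3 came out 0.04 Å too short. The product side has C2-N3 measuring 1.36 Å at the product end of the path.

For the other pair of atoms, the product side has C1-N8 of length 1.35 Å at the end of the path. The saddle point carries a C1-N8 bond order of 0.22. Beside that value stands C1-N8 measuring 2.20 Å at the saddle point; the forecast of 2.28 Å for C1-N8 ended up 0.08 Å too long.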